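`O=[C:9]=[CH:4]Br.O=[C:6]=[CH:2]C(F)(F)F`

A bromine atom sits on C4 of `O=[C:9]=[CH:4]Br`, next to the carbonyl carbon C9. A trifluoromethyl group sits on C2 of `O=[C:6]=[CH:2]C(F)(F)F`, next to the carbonyl carbon C6. The reaction as drawn is `O=[C:9]=[CH:4]Br.O=[C:6]=[CH:2]C(F)(F)F>>O=[C:9]1[C@@H:4](Br)[C:6](=O)[C@H:2]1C(F)(F)F`.

As drawn, from left to right, this step is a [2+2] cycloaddition of two ketenes to a cyclobutane-1,3-dione.

The new bonds are C4-C6 and C9-C2, and C4-C9 and C2-C6 each drop to a single bond. The product is a four-membered ring with two ketone groups across from each other.

What should the substituents do? The forecaster reasoned that the central carbon of a ketene should be the electrophilic end and the terminal carbon the nucleophilic end. It reasoned that the trifluoromethyl group would make C6 a better electrophile but C2 a poorer nucleophile. The bromine was thought to dampen C4 in the same way while activating C9. The forecaster judged that electron-poor ketenes should be less eager to dimerize than the parent, so it expected a barrier somewhat above the unsubstituted case. The forecaster reasoned that two new sigma bonds would be bought with two pi bonds and a four-membered ring, and it expected a reaction downhill, though not dramatically.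

How high is the climb? For all that comes, the level is ωB97M-V/def2-TZVP//B3LYP-D3(BJ)/def2-SVP in the gas phase and the energies are given in electronic energy, unless something else is named; a barrier is counted from the separated molecules. The calculation arrives at a barrier in electronic energy above the separated molecules at ωB97M-V/def2-TZVP//B3LYP-D3(BJ)/def2-SVP in the gas phase that comes to 17.4 kcal/mol. The blind forecast of 31.0 kcal/mol for the barrier in electronic energy above the separated molecules at ωB97M-V/def2-TZVP//B3LYP-D3(BJ)/def2-SVP in the gas phase came out 13.6 kcal/mol too high.

What happens to that number as the kind of energy changes? The first stop is a barrier in electronic energy with zero-point energy above the separated molecules at ωB97M-V/def2-TZVP//B3LYP-D3(BJ)/def2-SVP in the gas phase that comes to 18.4 kcal/mol. Next stands a barrier in enthalpy above the separated molecules at ωB97M-V/def2-TZVP//B3LYP-D3(BJ)/def2-SVP in the gas phase that comes to 18.0 kcal/mol. Free energy brings a barrier in free energy (harmonic, 1 atm) above the separated molecules at ωB97M-V/def2-TZVP//B3LYP-D3(BJ)/def2-SVP in the gas phase that comes to 30.7 kcal/mol.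

The treatment of low modes after Grimme places each vibration's entropy between that of a harmonic oscillator and that of a free rotor, closer to the rotor the softer the vibration, while zero-point energy and enthalpy stay harmonic. With it the step has a barrier in free energy (low modes after Grimme, 1 atm) above the separated molecules at ωB97M-V/def2-TZVP//B3LYP-D3(BJ)/def2-SVP in the gas phase that comes to 31.6 kcal/mol. The other standard state gives a barrier in free energy (harmonic, 1 M) above the separated molecules at ωB97M-V/def2-TZVP//B3LYP-D3(BJ)/def2-SVP in the gas phase that comes to 28.8 kcal/mol and a barrier in free energy (low modes after Grimme, 1 M) above the separated molecules at ωB97M-V/def2-TZVP//B3LYP-D3(BJ)/def2-SVP in the gas phase that comes to 29.7 kcal/mol.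

And the level of theory? Keeping the structures of the saddle point and of the minima on both sides as B3LYP-D3(BJ)/def2-SVP gave them, the barrier in electronic energy above the separated molecules in the gas phase is 12.8 kcal/mol at B3LYP-D3(BJ)/def2-SVP, 11.8 kcal/mol at B3LYP-D3(BJ)/6-31G(d), 16.8 kcal/mol at ωB97X-D/def2-SVP, 18.2 kcal/mol at ωB97X-D/def2-TZVP and 17.4 kcal/mol at ωB97M-V/def2-TZVP. With the basis set kept, in electronic energy in the gas phase, the change from B3LYP-D3(BJ)/def2-SVP to ωB97X-D/def2-SVP//B3LYP-D3(BJ)/def2-SVP raises the barrier, counted from the separated molecules, by 4.0 kcal/mol. With the basis set changed as well, in electronic energy in the gas phase, the change from B3LYP-D3(BJ)/def2-SVP to ωB97X-D/def2-TZVP//B3LYP-D3(BJ)/def2-SVP raises the barrier, counted from the separated molecules, by 5.4 kcal/mol.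

The surrounding medium comes last. Going from the gas phase to a conductor-like polarizable continuum model of toluene at B3LYP-D3(BJ)/def2-SVP, in electronic energy, lowers the barrier, counted from the separated molecules, by 3.0 kcal/mol, while going from the gas phase to the SMD (solvation model based on density) continuum model of toluene at B3LYP-D3(BJ)/def2-SVP, in electronic energy, lowers the barrier, counted from the separated molecules, by 2.8 kcal/mol. Going from the gas phase to a conductor-like polarizable continuum model of acetonitrile at B3LYP-D3(BJ)/def2-SVP, in electronic energy, lowers the barrier, counted from the separated molecules, by 5.9 kcal/mol, while going from the gas phase to the SMD (solvation model based on density) continuum model of acetonitrile at B3LYP-D3(BJ)/def2-SVP, in electronic energy, lowers the barrier, counted from the separated molecules, by 6.3 kcal/mol.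

Where does the step lead? The step has a reaction energy in electronic energy between the minima at the two ends of the path at ωB97M-V/def2-TZVP//B3LYP-D3(BJ)/def2-SVP in the gas phase that comes to -22.7 kcal/mol. It also has a reaction energy in electronic energy between the minima at the two ends of the path at B3LYP-D3(BJ)/def2-SVP in the gas phase that comes to -22.8 kcal/mol. The two sides show a reaction energy in electronic energy between the separate, relaxed molecules of the two sides at ωB97M-V/def2-TZVP//B3LYP-D3(BJ)/def2-SVP in the gas phase that comes to -26.1 kcal/mol. The blind forecast of -20.0 kcal/mol for the reaction energy in electronic energy between the separate, relaxed molecules of the two sides at ωB97M-V/def2-TZVP//B3LYP-D3(BJ)/def2-SVP in the gas phase came out 6.1 kcal/mol too high.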